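Question: how high is the barrier of the step below at each of three levels of theory, and how far does the number differ from level to level?

As drawn, the step is `COC(=O)[C:5]1=[C:7](OC(C)=O)[C@H:4]2O[C@@H:6]1[CH:3]=[CH:2]2>>COC(=O)[C:5]#[C:7]OC(C)=O.o1[cH:4][cH:2][cH:3][cH:6]1`. On the left, C5 carries the ester group and C7 carries the acetoxy group, and a double bond joins these two carbons. C4 is bonded to C7 and C6 is bonded to C5. C4 and C6 are the two bridgehead carbons, linked to each other through the ring oxygen. C4 also holds C2, C6 also holds C3, and C2 and C3 share the second ring double bond.

Reading across to the right, C4-C7 and C6-C5 break. C5-C7 rises to a triple bond, which now carries the ester group at one end and the acetoxy group at the other. C2-C3 drops to a single bond, while C4-C2 and C3-C6 each rise to a double bond in the drawn furan, whose ring keeps the bridging oxygen.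

The step drawn here, read from left to right, is a retro-Diels-Alder loss of an alkyne from a 7-oxanorbornadiene to a furan.

How high does the saddle point of this step lie above the reactant, and what does each level do to that number? The saddle point and the minima on both sides were optimised at B3LYP-D3(BJ)/def2-SVP, and every other level here is a single point on those geometries. What follows is electronic energy at B3LYP-D3(BJ)/def2-SVP in the gas phase wherever nothing else is named, with each barrier counted from the reactant at its lowest located minimum.

The shifts come first. With the functional changed and the basis set kept, set against B3LYP-D3(BJ)/def2-SVP, PBE0-D3(BJ)/def2-SVP//B3LYP-D3(BJ)/def2-SVP raises the barrier, counted from the reactant at its lowest located minimum, by 6.0 kcal/mol, both in electronic energy in the gas phase. With the basis set changed as well, set against B3LYP-D3(BJ)/def2-SVP, PBE0-D3(BJ)/def2-TZVP//B3LYP-D3(BJ)/def2-SVP raises the barrier, counted from the reactant at its lowest located minimum, by 4.3 kcal/mol, both in electronic energy in the gas phase.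

How high are the barriers themselves? With the saddle point and the minima on both sides kept as optimised at B3LYP-D3(BJ)/def2-SVP, the barrier in electronic energy above the reactant at its lowest located minimum in the gas phase comes to 42.9 kcal/mol at B3LYP-D3(BJ)/def2-SVP, 48.9 kcal/mol at PBE0-D3(BJ)/def2-SVP and 47.2 kcal/mol at PBE0-D3(BJ)/def2-TZVP.

What separates the two sides of the step? The calculation arrives at a reaction energy in electronic energy between the separate, relaxed molecules of the two sides at B3LYP-D3(BJ)/def2-SVP in the gas phase that comes to 27.2 kcal/mol. Next stands a reaction energy in electronic energy between the separate, relaxed molecules of the two sides at PBE0-D3(BJ)/def2-SVP//B3LYP-D3(BJ)/def2-SVP in the gas phase that comes to 35.7 kcal/mol. The third entry for this step is a reaction energy in electronic energy between the separate, relaxed molecules of the two sides at PBE0-D3(BJ)/def2-TZVP//B3LYP-D3(BJ)/def2-SVP in the gas phase that comes to 32.1 kcal/mol.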